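`CC(=O)[N-:4][N+:7](C)=[CH2:5].CO[C:6]#[CH:3]>>CO[C:6]1=[CH:3][CH2:5][N:7](C)[N:4]1C(C)=O`

`CC(=O)[N-:4][N+:7](C)=[CH2:5].C[C:6]#[CH:3]>>CC(=O)[N:4]1[N:7](C)[CH2:5][CH:3]=[C:6]1C`

Taken from left to right as drawn, the one reaction is a 1,3-dipolar cycloaddition of an azomethine imine to an alkyne and so is the other.

The single change between the two structures is one group: a methoxy group in the methoxy member, a methyl group in the methyl member. On the left-hand side of each reaction stand two separate molecules. One is the same in both members: an azomethine imine, with the methylene end C5 doubly bonded to N7, a positive charge on N7, and a negative charge on the neighbouring N4, which bears an acetyl group. The other is a terminal alkyne, with C3 bearing hydrogen and triply bonded to C6. On the right-hand side stands one neutral molecule, a five-membered ring of N4, N7, C5, C3 and C6. It has two new bonds, C5-C3 and N4-C6. C5-N7 drops to a single bond, and C3-C6, triple on the left, is a double bond on the right. No link between atoms is gone. The changed group sits directly on C6, an atom whose bonds change, on each side: on the left at the substituted end of the alkyne, on the right on the ring carbon joined to N4. In the methoxy member its oxygen is the atom bonded to C6, in the methyl member its carbon.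

Both reaction energies are defined alike: the difference between the separate, relaxed molecules of the two sides, with the left-hand side subtracted; what is compared throughout is the reaction energy at B3LYP-D3(BJ)/def2-SVP in the gas phase; reactants and products keep the structures optimised at B3LYP-D3(BJ)/def2-SVP, where their harmonic frequencies are computed as well; lower means more negative or less positive, and a lower member is named only where the two differ by more than 1.0 kcal/mol; free energy is meant at 298.15 K, with each molecule as an ideal gas at 1 atm; a product that is one molecule has less free motion than the two reactants had, and only the free energy counts that loss of entropy.

In electronic energy the reaction energy of the methoxy member is -70.3 kcal/mol and that of the methyl member -64.1 kcal/mol, so that the methoxy member lies 6.2 kcal/mol lower.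

The methoxy member's reaction energy in free energy amounts to -51.9 kcal/mol, the methyl member's to -46.7 kcal/mol; the two differ by 5.2 kcal/mol, with the methoxy member the lower.

On paper, the methyl member's reaction forwards and the methoxy member's backwards add up to an exchange, whose energy is the methyl member's reaction energy less the methoxy member's.

The methoxy member's reaction energy shifts by +18.4 kcal/mol between electronic energy and free energy; the methyl member's shifts by +17.4 kcal/mol; with its sign, the difference is +6.2 kcal/mol before and +5.2 kcal/mol after the change, 1.0 kcal/mol apart.

For 79 pairs from 92 reactions of the class, a reaction energy shifts by 17.6 kcal/mol in the median, a difference by 0.7 kcal/mol (sizes only); eight in ten differences change by 1.1 kcal/mol at most; 55 pairs can be ranked in electronic energy, and in free energy the ranking is unchanged in 54, reversed in none and lost, as too close, in 1; this pair is part of that count.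

For a pair of the class that was not counted, no correction is applied: the difference in electronic energy is taken over in free energy, and eight times out of ten that misses by 1.1 kcal/mol or less; of the 55 ranked pairs the ranking survives in 54; the 0.7 kcal/mol of a difference compares with 17.6 kcal/mol for a reaction energy on its own: at least double; the accuracy of the harmonic treatment is not what these counts test.

This pair's own difference changes by 1.0 kcal/mol between the two settings, within the rule's 1.1 kcal/mol; the methoxy member stays the lower member, in electronic energy and in free energy.

How often such an estimate holds was counted on some computed cases of the class; for further cases it may hold less often.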